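`N#CC[C:2](COC/[CH:8]=[CH:4]/[CH:9]=[CH2:5])=[CH2:3]`

How does this open chain close up into two rings, and what does the path look like on the way?

Two bonds have to be made, C5-C3 and C8-C2, and none has to be broken, as the drawn reaction shows: `N#CC[C:2](COC/[CH:8]=[CH:4]/[CH:9]=[CH2:5])=[CH2:3]>>N#CC[C@@:2]12COC[C@H:8]1[CH:4]=[CH:9][CH2:5][CH2:3]2`.

Let us read the left side slowly. C8 and C4 share a double bond, C9 and C5 share another, and C4-C9 between them is drawn single. C2 and C3 share a third double bond, with C3 as a methylene end. C2 also carries a methylene that bears the cyano group. Between C2 and C8 run three atoms: a methylene, the ether oxygen and a second methylene.

Now the right side. C4-C9 rises to a double bond, while C5-C9, C4-C8 and C3-C2 each drop to a single bond. C4 and C9 carry the one carbon-carbon double bond left in the product. C5 and C3 end up as methylene groups joined to each other, and C2 and C8 become the two atoms shared by the rings. The cyano group and its methylene stand on C2 on both sides of the arrow, and the ether oxygen keeps both its carbon neighbours. The drawn product has a six-membered carbon ring fused to a five-membered ring that holds the ether oxygen.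

The step drawn here, read from left to right, is an intramolecular Diels-Alder reaction.

Two things remain open. Where along the path does the transition state lie? And do C5-C3 and C8-C2 change together or one after the other?

To follow the path we need two conventions. The level is B3LYP-D3(BJ)/def2-SVP in the gas phase and the energies are given in electronic energy, unless something else is named; a barrier is counted from the minimum at the reactant end of the path. The charges are IAO charges and the bond orders are of Wiberg's kind, in the IAO basis.

Begin with the two carbon pairs that must join, C5 with C3 and C8 with C2. 4% into the stretch of the path in which the bonds change, the electronic energy at B3LYP-D3(BJ)/def2-SVP in the gas phase stands at 8.9 kcal/mol above the minimum at the reactant end of the path; C5-C3 is 2.80 Å long (bond order 0.06), C8-C2 is 2.61 Å long (0.06).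

Next, look for the top of the climb. The transition state lies at 48% of the stretch of the path in which the bonds change. Look at the same two carbon pairs there. 48% into the stretch of the path in which the bonds change, the electronic energy at B3LYP-D3(BJ)/def2-SVP in the gas phase stands at 17.9 kcal/mol above the minimum at the reactant end of the path; C5-C3 is 2.27 Å long (bond order 0.38), C8-C2 is 2.24 Å long (0.32). Judged by how far the bond changes have come, the transition state is early. The climb to that saddle point comes out as a barrier in electronic energy above the minimum at the reactant end of the path at B3LYP-D3(BJ)/def2-SVP in the gas phase that comes to 17.9 kcal/mol. Beside it stands a barrier in electronic energy above the minimum at the reactant end of the path at ωB97M-V/def2-TZVP//B3LYP-D3(BJ)/def2-SVP in the gas phase that comes to 22.1 kcal/mol.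

How do the two new bonds stand against each other at this saddle point? At the transition state, C5-C3 and C8-C2 are about equally far along. Along the path the bonds change in one stage. Now follow each new bond along the stretch on its own. C5-C3 reaches half of its change at 55% of the stretch of the path in which the bonds change, and C8-C2 reaches half of its change at 58% of that stretch.

What is left to look at is the far edge of the stretch, with the same two carbon pairs once more. 99% into the stretch of the path in which the bonds change, the electronic energy at B3LYP-D3(BJ)/def2-SVP in the gas phase stands at 21.6 kcal/mol below the minimum at the reactant end of the path; C5-C3 is 1.65 Å long (bond order 0.96), C8-C2 is 1.69 Å long (0.89). The point at 99% of that stretch is not the path's end: its energy stands 13.7 kcal/mol above the minimum at the product end of the path. The calculation gives a reaction energy in electronic energy between the minima at the two ends of the path at B3LYP-D3(BJ)/def2-SVP in the gas phase that comes to -35.3 kcal/mol.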